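`O=[c:8]1[o:1][n:5][c:9](-[c:4]2ccc(-c3ccc(F)cc3)s2)[o:3]1`

The carbon C9 of the five-membered ring carries a thiophene through C4, a carbon next to the sulfur, and the other carbon next to that sulfur bears a fluorophenyl group. C9 is also bonded to N5 and O3. N5 is bonded to O1, and the carbonyl carbon C8 links O1 to O3. The reaction as drawn is `O=[c:8]1[o:1][n:5][c:9](-[c:4]2ccc(-c3ccc(F)cc3)s2)[o:3]1>>O=[C:8]=[O:1].Fc1ccc(-c2cc[c:4]([N:5]=[C:9]=[O:3])s2)cc1`. As drawn, from left to right, this step is a loss of carbon dioxide from a dioxazolone to an isocyanate (the Lossen type). Comparing the two sides, C4-N5 forms, while C4-C9, N5-O1 and C8-O3 break. C8 leaves with O1 and its carbonyl oxygen as carbon dioxide. C4 ends up on N5, which stays bonded to C9, and C9-O3 rises to a double bond in the isocyanate.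

The forecaster reasoned that the barrier would depend on how easily N5-O1 would break and how willingly C4 would migrate to N5. It thought that a thienyl group should migrate readily. It reasoned that C4 could stabilise a partial positive charge while bridging C9 and N5. The forecaster expected three bonds to loosen at once, and it expected the good migrating group to ease the barrier. The forecaster expected the reaction to run downhill. It reasoned that carbon dioxide would be a very stable product and that the ring with its weak nitrogen-oxygen bond would be released. It thought that the isocyanate conjugated with the thiophene should be a low-energy product. The forecaster assumed that splitting one molecule into two would do the electronic energy no harm.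

Unless something else is named, barriers are counted from the reactant at its lowest located minimum and given in electronic energy, in the gas phase, at ωB97M-V/def2-TZVP//B3LYP-D3(BJ)/def2-SVP. The climb to the saddle point comes out as a 44.1 kcal/mol barrier at ωB97M-V/def2-TZVP//B3LYP-D3(BJ)/def2-SVP in the gas phase, in electronic energy, above the reactant at its lowest located minimum. On the height of that climb, the blind forecast of 30.0 kcal/mol for the barrier in electronic energy above the reactant at its lowest located minimum at ωB97M-V/def2-TZVP//B3LYP-D3(BJ)/def2-SVP in the gas phase lies 14.1 kcal/mol under the calculated value.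

A second starting point is the minimum at the reactant end of the path. Counted from it, the step has a 43.4 kcal/mol barrier at ωB97M-V/def2-TZVP//B3LYP-D3(BJ)/def2-SVP in the gas phase, in electronic energy, above the minimum at the reactant end of the path.

The level of theory is a further choice, and with the saddle point and the minima on both sides kept as optimised at B3LYP-D3(BJ)/def2-SVP, the barrier in electronic energy above the reactant at its lowest located minimum in the gas phase comes to 40.3 kcal/mol at B3LYP-D3(BJ)/def2-SVP, 48.8 kcal/mol at M06-2X/def2-TZVP, 47.6 kcal/mol at PBE0-D3(BJ)/def2-SVP, 48.1 kcal/mol at ωB97X-D/def2-SVP and 44.1 kcal/mol at ωB97M-V/def2-TZVP. Set against the level of the geometry, in electronic energy in the gas phase, the change from B3LYP-D3(BJ)/def2-SVP to M06-2X/def2-TZVP//B3LYP-D3(BJ)/def2-SVP raises the barrier, counted from the reactant at its lowest located minimum, by 8.5 kcal/mol. In electronic energy in the gas phase, the change from B3LYP-D3(BJ)/def2-SVP to PBE0-D3(BJ)/def2-SVP//B3LYP-D3(BJ)/def2-SVP raises the barrier, counted from the reactant at its lowest located minimum, by 7.3 kcal/mol. In electronic energy in the gas phase, the change from B3LYP-D3(BJ)/def2-SVP to ωB97X-D/def2-SVP//B3LYP-D3(BJ)/def2-SVP raises the barrier, counted from the reactant at its lowest located minimum, by 7.8 kcal/mol.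

The step ends with a reaction energy of -37.8 kcal/mol at ωB97M-V/def2-TZVP//B3LYP-D3(BJ)/def2-SVP in the gas phase, in electronic energy, between the minima at the two ends of the path. The calculation also has a reaction energy of -42.7 kcal/mol at B3LYP-D3(BJ)/def2-SVP in the gas phase, in electronic energy, between the minima at the two ends of the path. The products stand at a reaction energy of -35.4 kcal/mol at ωB97M-V/def2-TZVP//B3LYP-D3(BJ)/def2-SVP in the gas phase, in electronic energy, between the separate, relaxed molecules of the two sides. As for the balance of the whole reaction, the blind forecast of -70.0 kcal/mol for the reaction energy in electronic energy between the separate, relaxed molecules of the two sides at ωB97M-V/def2-TZVP//B3LYP-D3(BJ)/def2-SVP in the gas phase lies 34.6 kcal/mol under the calculated value.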